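The question is what the step drawn here makes of its two molecules, and what it tells about a further step of its class. In `[CH:1]#[N+:9][CH2-:4].COB(OC)/[CH:2]=[CH:8]/C>>COB(OC)[C@@H:2]1[CH:1]=[N:9][CH2:4][C@H:8]1C`, a boron atom with two methoxy groups sits on C2 and a methyl group on C8, whereas C1 bears one hydrogen and C4 two. As drawn, from left to right, this step is a 1,3-dipolar cycloaddition of a nitrile ylide to an alkene. The nitrile ylide `[CH:1]#[N+:9][CH2-:4]` is a chain of three heavy atoms: C1 is joined to N9 by a triple bond, N9 carries the formal positive charge, and C4, a methylene end, carries the formal negative charge. The alkene `COB(OC)/[CH:2]=[CH:8]/C` has a double bond between C2 and C8, with the boron group and the methyl group drawn trans across it. The product `COB(OC)[C@@H:2]1[CH:1]=[N:9][CH2:4][C@H:8]1C` is a five-membered ring of C2, C1, N9, C4 and C8 that carries no formal charges. In this ring the triple bond of the ylide is gone, and a double bond joins C1 and N9. C1-C2 and C4-C8 are the two new bonds, and C2-C8 drops to a single bond. C2 and C8 are stereocentres of the product, each drawn with a defined configuration. The two levels differ in how the energy is computed, not in the structures: the geometries are those of B3LYP-D3(BJ)/def2-SVP; by reaction energy is meant the difference between the separate, relaxed molecules of the two sides; electronic energies in the gas phase are used throughout. At B3LYP-D3(BJ)/def2-SVP this step's reaction energy is -66.8 kcal/mol; at B3LYP-D3(BJ)/def2-TZVP it is -62.1 kcal/mol: the reaction energy shifts by +4.7 kcal/mol. For this class (262 counted steps), the shift has its median at +4.9 kcal/mol; +4.1 kcal/mol to +5.8 kcal/mol holds eight of ten; this step is among those counted and lies inside that span. As to a further step of the class, add 4.9 kcal/mol to its reaction energy at B3LYP-D3(BJ)/def2-SVP to estimate the one at B3LYP-D3(BJ)/def2-TZVP, with a margin of 0.9 kcal/mol, as far as that span reaches from the median; that margin is on the change of level alone. For this step the rule yields -66.8 kcal/mol plus 4.9 kcal/mol, that is -61.9 kcal/mol; at B3LYP-D3(BJ)/def2-TZVP the calculation gives -62.1 kcal/mol; the difference, 0.2 kcal/mol, is inside the margin. With the geometries unchanged, a better level, ωB97M-V/def2-TZVP, gives this step a reaction energy of -73.2 kcal/mol.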